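When a nitrile ylide meets an alkyne that carries an aldehyde group, which bonds change, and how high is the barrier?

Good question; let us take it slowly and begin at the reactant end of the path, with the two molecules as they are drawn. The reaction is `c1ccc([C:5]#[N+:4][CH2-:9])cc1.C[C:6]#[C:3]C=O>>C[C:6]1=[C:3](C=O)[CH2:9][N:4]=[C:5]1c1ccccc1`. As drawn, from left to right, this step is a 1,3-dipolar cycloaddition of a nitrile ylide to an alkyne.

Take the ylide, `c1ccc([C:5]#[N+:4][CH2-:9])cc1`. C5 carries the phenyl ring and is joined to N4 by a triple bond, N4 bears the formal positive charge, and C9 next to it is a methylene end with the formal negative charge. The two ends of this partner are C5 and C9. Now the alkyne, `C[C:6]#[C:3]C=O`. C6 carries the methyl group, C3 carries the aldehyde group, and a triple bond joins C6 to C3.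

Next look at the right-hand side, `C[C:6]1=[C:3](C=O)[CH2:9][N:4]=[C:5]1c1ccccc1`. Two new bonds appear there: C5-C6 forms, and C9-C3 forms. The product as drawn holds a five-membered ring with one nitrogen among its atoms. The drawing has C6-C3 as a double bond where the alkyne had a triple bond, and C5-N4 as a double bond where the ylide had a triple bond. C9 stands as a ring methylene between N4 and C3, C3 still carries the aldehyde group, C6 still carries the methyl group, and C5 keeps the phenyl ring. So the ends of the two partners pair up: C5 goes with C6, and C9 goes with C3.

The energies along the way come from the calculation, and we follow them point by point. Two conventions come here. Unless the sentence names something else, read every energy as electronic energy at B3LYP-D3(BJ)/def2-SVP in the gas phase and every barrier as measured from the complex of the two partners. The charges are IAO charges and the bond orders are of Wiberg's kind, in the IAO basis.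

Put your eye on C5-C6 and C9-C3: the point at 2% of the stretch of the path in which the bonds change has an electronic energy at B3LYP-D3(BJ)/def2-SVP in the gas phase of 6.6 kcal/mol above the complex of the two partners, with 2.63 Å for C5-C6 (bond order 0.08), 2.99 Å for C9-C3 (0.03).

Where does the transition state lie? The transition state comes at 27% of the stretch of the path in which the bonds change. How high does it stand? The calculation finds a barrier of 8.9 kcal/mol above the complex of the two partners, in electronic energy at B3LYP-D3(BJ)/def2-SVP in the gas phase. Beside that value stands a barrier of 10.2 kcal/mol above the complex of the two partners, in electronic energy at ωB97M-V/def2-TZVP//B3LYP-D3(BJ)/def2-SVP in the gas phase.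

How far have the forming bonds come at that transition state? Early or late is judged here by the bond orders: on average the two forming bonds have come 18% of their way at the transition state (early under 40%, late over 60%), which makes it early; the place on the way, in per cent of the stretch, is a second measure. The path runs in one stage.

Turn once more to C5-C6 and C9-C3: the point at 97% of the stretch of the path in which the bonds change has an electronic energy at B3LYP-D3(BJ)/def2-SVP in the gas phase of 59.2 kcal/mol below the complex of the two partners, with 1.55 Å for C5-C6 (bond order 1.02), 1.64 Å for C9-C3 (0.92). From the point at 97% of that stretch the energy has 25.7 kcal/mol yet to fall to the minimum at the product end of the path. The calculation gives a -84.9 kcal/mol reaction energy between the minima at the two ends of the path, in electronic energy at B3LYP-D3(BJ)/def2-SVP in the gas phase.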